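In `c1ccc([N+:4](=[CH2:7])[O-:5])cc1`, C7 is a bare methylene end, N4 carries a phenyl group, and O5 bears the formal negative charge. In `Fc1ccc([C:1]#[CH:6])cc1`, C1 carries the fluorophenyl ring and C6 carries one hydrogen. Written out, the step is `c1ccc([N+:4](=[CH2:7])[O-:5])cc1.Fc1ccc([C:1]#[CH:6])cc1>>Fc1ccc([C:1]2=[CH:6][O:5][N:4](c3ccccc3)[CH2:7]2)cc1`. The step drawn here, read from left to right, is a 1,3-dipolar cycloaddition of a nitrone to an alkyne. The bonds C7-C1 and O5-C6 form, C7-N4 drops to a single bond, and C1-C6 drops to a double bond. The product holds a five-membered ring.

The forecaster reasoned that an alkyne would be a poorer partner than an alkene, because the two new sigma bonds would have to form while a linear carbon bends. It thought that the phenyl group on N4 would also draw density from the dipole and spread it out. Both effects should raise the barrier. The forecaster expected a clearly exothermic step, because two pi bonds would be exchanged for two sigma bonds. It judged that the lost delocalization of the nitrone and the new ring would temper that gain.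

The setting, unless another is named: electronic energy, ωB97M-V/def2-TZVP//B3LYP-D3(BJ)/def2-SVP, the gas phase, with a barrier measured from the separated molecules. The calculation gives a barrier that comes to 11.1 kcal/mol above the separated molecules, in electronic energy at ωB97M-V/def2-TZVP//B3LYP-D3(BJ)/def2-SVP in the gas phase. For this height, the blind forecast of 16.5 kcal/mol for the barrier in electronic energy above the separated molecules at ωB97M-V/def2-TZVP//B3LYP-D3(BJ)/def2-SVP in the gas phase turned out 5.4 kcal/mol too high.

Zero-point energy comes first, with a barrier that comes to 12.1 kcal/mol above the separated molecules, in electronic energy with zero-point energy at ωB97M-V/def2-TZVP//B3LYP-D3(BJ)/def2-SVP in the gas phase. Enthalpy comes next, with a barrier that comes to 11.8 kcal/mol above the separated molecules, in enthalpy at ωB97M-V/def2-TZVP//B3LYP-D3(BJ)/def2-SVP in the gas phase. The free energy of activation is the free-energy difference between the saddle point and the separated molecules at a chosen temperature and standard state. The harmonic treatment gives a barrier that comes to 23.8 kcal/mol above the separated molecules, in free energy (harmonic, 1 atm) at ωB97M-V/def2-TZVP//B3LYP-D3(BJ)/def2-SVP in the gas phase. Treating the low modes after Grimme gives a barrier that comes to 25.4 kcal/mol above the separated molecules, in free energy (low modes after Grimme, 1 atm) at ωB97M-V/def2-TZVP//B3LYP-D3(BJ)/def2-SVP in the gas phase. Changing the standard state brings a barrier that comes to 21.9 kcal/mol above the separated molecules, in free energy (harmonic, 1 M) at ωB97M-V/def2-TZVP//B3LYP-D3(BJ)/def2-SVP in the gas phase. With the low modes after Grimme, the same change brings a barrier that comes to 23.5 kcal/mol above the separated molecules, in free energy (low modes after Grimme, 1 M) at ωB97M-V/def2-TZVP//B3LYP-D3(BJ)/def2-SVP in the gas phase.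

The geometries now stay fixed while the method changes: the barrier in electronic energy above the separated molecules in the gas phase, always with the saddle point and the minima on both sides as optimised at B3LYP-D3(BJ)/def2-SVP, comes to 6.3 kcal/mol at B3LYP-D3(BJ)/def2-SVP, 13.0 kcal/mol at B3LYP/6-31G(d), 10.8 kcal/mol at M06-2X/6-311+G(d,p), 8.9 kcal/mol at ωB97X-D/def2-SVP and 11.1 kcal/mol at ωB97M-V/def2-TZVP. Taken one by one, going from B3LYP-D3(BJ)/def2-SVP to B3LYP/6-31G(d)//B3LYP-D3(BJ)/def2-SVP, in electronic energy in the gas phase, raises the barrier, counted from the separated molecules, by 6.7 kcal/mol. Likewise, going from B3LYP-D3(BJ)/def2-SVP to M06-2X/6-311+G(d,p)//B3LYP-D3(BJ)/def2-SVP, in electronic energy in the gas phase, raises the barrier, counted from the separated molecules, by 4.5 kcal/mol. In the same way, going from B3LYP-D3(BJ)/def2-SVP to ωB97X-D/def2-SVP//B3LYP-D3(BJ)/def2-SVP, in electronic energy in the gas phase, raises the barrier, counted from the separated molecules, by 2.6 kcal/mol.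

The path ends with a reaction energy that comes to -46.0 kcal/mol between the minima at the two ends of the path, in electronic energy at ωB97M-V/def2-TZVP//B3LYP-D3(BJ)/def2-SVP in the gas phase. The same path carries a reaction energy that comes to -46.7 kcal/mol between the minima at the two ends of the path, in electronic energy at B3LYP-D3(BJ)/def2-SVP in the gas phase. The separated molecules show a reaction energy that comes to -52.5 kcal/mol between the separate, relaxed molecules of the two sides, in electronic energy at ωB97M-V/def2-TZVP//B3LYP-D3(BJ)/def2-SVP in the gas phase. The blind forecast of -36.0 kcal/mol for the reaction energy in electronic energy between the separate, relaxed molecules of the two sides at ωB97M-V/def2-TZVP//B3LYP-D3(BJ)/def2-SVP in the gas phase turned out 16.5 kcal/mol too high.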